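`COC(=O)[C:3](C#N)=[N+:1]=[N-:4].CO[CH:9]=[CH2:7]`

Student: How high is the barrier when these two molecules close to the pyrazoline ring, and what does the saddle point look like?

Tutor: Let us begin as a forecaster did who saw only the drawn structures. The forecaster thought at once of a cycloaddition that would close a five-membered ring. The forecaster reasoned that the ester group and the cyano group on C3 should make the diazo compound a strong acceptor of electrons. It reasoned that the methoxy group of the other molecule would push density onto C7, and that C9 would be the carbon best able to carry positive charge. The forecaster inferred that the frontier-orbital gap should be small, which would keep the electronic part of the barrier small. What remained of the barrier was expected to be the entropic cost of bringing two molecules together. The forecaster argued that N4 and C7 should be closer to each other at the saddle point than C3 and C9. The forecaster judged that the transition state would be early, with both new bonds still long, since it thought the reaction strongly exergonic and polar.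

Now the structures themselves, and then the calculation. To fix the names, partner A is `COC(=O)[C:3](C#N)=[N+:1]=[N-:4]`, which bears N1, C3 and N4, and partner B is `[CH2:7]=[CH:9]OC`, which bears C7 and C9. As drawn, the whole change is `COC(=O)[C:3](C#N)=[N+:1]=[N-:4].CO[CH:9]=[CH2:7]>>COC(=O)[C@@:3]1(C#N)[N:1]=[N:4][CH2:7][C@H:9]1OC`. C3-C9 forms and N4-C7 forms, and these two bonds close the ring of the product `COC(=O)[C@@]1(C#N)N=NC[C@H]1OC`. At the saddle point the reacting atoms make up a ring of five atoms, with the ester carbonyl group s-cis to the reacting N1-C3 double bond, and the path runs in one stage.

Take the geometry one bond at a time. For the carbon-carbon contact the optimised saddle point has a C3-C9 distance of 2.31 Å at the transition state. On that length, the forecast of 2.45 Å for C3-C9 was 0.14 Å too long, which counts as a hit. The carbon-nitrogen contact comes next, and there the same structure has an N4-C7 distance of 1.99 Å. The forecast of 2.05 Å for N4-C7 was 0.06 Å too long, which counts as a hit.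

Lengths alone do not tell how much bonding has developed, and for that we turn to bond orders. A word on definitions: bond orders are Wiberg bond orders in the IAO basis and charges are IAO charges, at B3LYP-D3(BJ)/def2-SVP. By this measure, C3-C9 has made 33% of its change in bond order at the transition state, and N4-C7 has made 50% of its change in bond order. For the pair, the two forming bonds have made 41% of their change in bond order on average. Where on the path the saddle point lies: the blind forecast that the transition state would be early does not hold: the saddle point is central.

You may also ask which way the electrons go. In the computed orbitals, the gap from the HOMO of partner A to the LUMO of partner B at B3LYP-D3(BJ)/def2-SVP, 8.3 eV, is larger than the gap from the HOMO of partner B to the LUMO of partner A at B3LYP-D3(BJ)/def2-SVP, 3.4 eV. At the saddle point partner A has taken up 0.19 e of charge at the transition state.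

That leaves your question about the height. The convention comes before any energy: barriers are counted from the separated molecules; unless something else is named they are given in free energy (harmonic, 1 atm), in the gas phase, at ωB97M-V/def2-TZVP//B3LYP-D3(BJ)/def2-SVP. It helps to look at what the climb is made of. Bending the two molecules into their shapes at the saddle point has a price, and the electronic distortion energy of partner B at B3LYP-D3(BJ)/def2-SVP in the gas phase, 9.9 kcal/mol, is smaller than that of partner A, 31.8 kcal/mol. Against this cost stands an electronic interaction energy of -26.2 kcal/mol between the two distorted partners at the transition state at B3LYP-D3(BJ)/def2-SVP in the gas phase. Several functionals were applied to the same geometries, and the barrier in free energy (harmonic, 1 atm) above the separated molecules in the gas phase, always with the saddle point and the minima on both sides as optimised at B3LYP-D3(BJ)/def2-SVP, comes to 29.7 kcal/mol at B3LYP-D3(BJ)/def2-SVP, 34.7 kcal/mol at M06-2X/6-311+G(d,p), 32.1 kcal/mol at M06-2X/6-31G(d), 32.4 kcal/mol at PBE0-D3(BJ)/def2-TZVP and 36.1 kcal/mol at ωB97M-V/def2-TZVP. As for the height, the blind forecast of 21.0 kcal/mol for the barrier in free energy (harmonic, 1 atm) above the separated molecules at ωB97M-V/def2-TZVP//B3LYP-D3(BJ)/def2-SVP in the gas phase was 15.1 kcal/mol too low.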